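Start with what the drawing of `C/[CH:7]=[C:8](\C)[C:1](N)=[CH2:5]` shows. Four carbons in a row carry the reaction: C7, C8, C1 and C5. C7 is an alkene carbon with one hydrogen and one methyl group. Its neighbour C8 bears a second methyl group and is joined to C1. C1 carries the amino group and is doubly bonded to C5, a plain methylene end. In the product `C[CH:7]1[CH2:5][C:1](N)=[C:8]1C` these four carbons make up a four-membered ring, with the amino group and the methyl group of C8 on the one double bond that remains.

The list of changes is short. C7-C5 forms and closes the ring. C8-C7 drops to a single bond. C1-C5 drops to a single bond. C1-C8 rises to a double bond. No atom leaves and none comes in from outside.

What would one expect from the structures alone? The forecaster reasoned that the two end carbons would have to twist in the same sense to bring their lobes into contact. It reasoned that the open chain would give up its conjugation while a small ring is built, so the closure should be costly. The forecaster thought the ring would lie above the open chain in energy, and it concluded that the transition state should look like the product. The forecaster held that the two methyl groups would if anything add to the cost. In the forecaster's view the amino group would favour the open form, and it expected no help from it at the top, since it stands on an inner carbon of the chain. The forecaster pictured one continuous motion over one saddle, with no intermediate expected on the way.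

Now to the calculated path. Two conventions come with it: the level is B3LYP-D3(BJ)/def2-SVP in the gas phase and the energies are given in electronic energy, unless something else is named; a barrier is counted from the minimum at the reactant end of the path. Also, by bond order is meant the Wiberg bond order in the IAO basis, by charge the IAO charge.

The thing to watch in the molecule is the gap between the two ends of the chain. Near the start of the stretch, 2% into the stretch of the path in which the bonds change, the electronic energy at B3LYP-D3(BJ)/def2-SVP in the gas phase stands at 12.2 kcal/mol above the minimum at the reactant end of the path; C7-C5 is 2.72 Å long (bond order 0.11).

Where along this stretch does the top of the hill stand? According to the calculation, the transition state lies at 65% of the stretch of the path in which the bonds change. The climb to that point comes out as a barrier of 37.4 kcal/mol in electronic energy above the minimum at the reactant end of the path at B3LYP-D3(BJ)/def2-SVP in the gas phase. A second functional on the same geometries gives a barrier of 38.9 kcal/mol in electronic energy above the minimum at the reactant end of the path at ωB97M-V/def2-TZVP//B3LYP-D3(BJ)/def2-SVP in the gas phase. On the height: the blind forecast of 42.0 kcal/mol for the barrier in electronic energy above the minimum at the reactant end of the path at B3LYP-D3(BJ)/def2-SVP in the gas phase came out 4.6 kcal/mol too high.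

On the place of the saddle point: the blind forecast that the transition state would be late does not hold: judged by how far the bond changes have come, the transition state is central.

Beyond the top, the same gap between the chain ends is again the thing to look at, this time close to the product end. The calculation shows that 97% into the stretch of the path in which the bonds change, the electronic energy at B3LYP-D3(BJ)/def2-SVP in the gas phase stands at 21.4 kcal/mol above the minimum at the reactant end of the path; C7-C5 is 1.78 Å long (bond order 0.91).

The remaining question is how the four bond changes are spread over the path, and here the blind forecast that the path would run in one stage holds: along the path the bonds change in one stage.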